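I start with the drawing: `Fc1cccc([N:5]=[N+:6]=[N-:7])c1.O=C(C(F)(F)F)[CH:4]=[CH2:1]>>O=C(C(F)(F)F)[C@@H:4]1[N:7]=[N:6][N:5](c2cccc(F)c2)[CH2:1]1`. On the azide, N5 carries a phenyl ring with a fluorine atom meta to it. N6 bears the formal positive charge, and the terminal N7 bears the formal negative one. On the alkene, C4 carries a carbonyl group, and that carbonyl carbon bears a trifluoromethyl group. C1 is a bare methylene end.

Now the bonds. N5 has to join C1, and N7 has to join C4. So two bonds form, N5-C1 and N7-C4. C1-C4 drops to a single bond, and so does N5-N6. The product is a five-membered ring of N5, N6, N7, C4 and C1, and C4 is a stereocentre in it.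

The step drawn here, read from left to right, is a 1,3-dipolar cycloaddition of an azide to an alkene.

I take my structures from B3LYP-D3(BJ)/def2-SVP. The saddle point and the minima on both sides were optimised there, and every other level is a single point on those structures. At the saddle point the reacting atoms form a ring of five atoms, and the shape is s-cis: the oxygen of the carbonyl group on C4 lies on the same side of its bond to C4 as the double bond C1-C4.

Two questions are open. How high is the barrier at the level of the geometry? And how far does that number differ from level to level?

Unless something else is named, an energy here is an electronic energy at B3LYP-D3(BJ)/def2-SVP in the gas phase and a barrier is counted from the separated molecules. For the saddle point the calculation gives a barrier that comes to 8.6 kcal/mol above the separated molecules, in electronic energy at B3LYP-D3(BJ)/def2-SVP in the gas phase. For the whole step I note a -25.1 kcal/mol reaction energy between the separate, relaxed molecules of the two sides, in electronic energy at B3LYP-D3(BJ)/def2-SVP in the gas phase.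

I change the basis set now, and the next level is B3LYP-D3(BJ)/6-31G(d). This single point yields a barrier that comes to 7.5 kcal/mol above the separated molecules, in electronic energy at B3LYP-D3(BJ)/6-31G(d)//B3LYP-D3(BJ)/def2-SVP in the gas phase. The step as a whole comes with a -26.3 kcal/mol reaction energy between the separate, relaxed molecules of the two sides, in electronic energy at B3LYP-D3(BJ)/6-31G(d)//B3LYP-D3(BJ)/def2-SVP in the gas phase. Going from B3LYP-D3(BJ)/def2-SVP to B3LYP-D3(BJ)/6-31G(d)//B3LYP-D3(BJ)/def2-SVP, in electronic energy in the gas phase, lowers the barrier, counted from the separated molecules, by 1.1 kcal/mol.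

Then I change the functional, and the next level is PBE0-D3(BJ)/def2-SVP. Here I read a barrier that comes to 8.0 kcal/mol above the separated molecules, in electronic energy at PBE0-D3(BJ)/def2-SVP//B3LYP-D3(BJ)/def2-SVP in the gas phase. For the whole step I write a -33.2 kcal/mol reaction energy between the separate, relaxed molecules of the two sides, in electronic energy at PBE0-D3(BJ)/def2-SVP//B3LYP-D3(BJ)/def2-SVP in the gas phase. Going from B3LYP-D3(BJ)/def2-SVP to PBE0-D3(BJ)/def2-SVP//B3LYP-D3(BJ)/def2-SVP, in electronic energy in the gas phase, moves the barrier, counted from the separated molecules, by 0.6 kcal/mol: the two values count as about the same.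

One level remains, ωB97X-D/6-311+G(d,p). The saddle point now stands at a barrier that comes to 13.8 kcal/mol above the separated molecules, in electronic energy at ωB97X-D/6-311+G(d,p)//B3LYP-D3(BJ)/def2-SVP in the gas phase. The step carries a -27.3 kcal/mol reaction energy between the separate, relaxed molecules of the two sides, in electronic energy at ωB97X-D/6-311+G(d,p)//B3LYP-D3(BJ)/def2-SVP in the gas phase. Going from B3LYP-D3(BJ)/def2-SVP to ωB97X-D/6-311+G(d,p)//B3LYP-D3(BJ)/def2-SVP, in electronic energy in the gas phase, raises the barrier, counted from the separated molecules, by 5.2 kcal/mol.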